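The bonds to be made and broken can be read straight from the drawing: `COC(=O)[C:6]#[N+:5][N-:8]C.C[CH:3]=[O:2]>>COC(=O)[C:6]1=[N:5][N:8](C)[C@H:3](C)[O:2]1`. The step drawn here, read from left to right, is a 1,3-dipolar cycloaddition of a nitrile imine to a carbonyl group. Two bonds form, C6-O2 and N8-C3, and no bond breaks outright. The nitrile imine `C[N-:8][N+:5]#[C:6]C(=O)OC` is built on the chain of C6, N5 and N8: C6 is triply bonded to N5, N5 carries the formal plus charge, and N8 carries the formal minus charge. C6 bears a methyl ester group, and N8 bears a methyl group. The other molecule is acetaldehyde, `C[CH:3]=[O:2]`, whose carbonyl carbon C3 bears a methyl group and a hydrogen and is double-bonded to O2. In the product `COC(=O)[C:6]1=[N:5][N:8](C)[C@H:3](C)[O:2]1`, C6-N5 is drawn as a double bond, O2-C3 drops to a single bond, and both formal charges are gone. C6, N5, N8, C3 and O2 make up a five-membered ring in that product, with C3 a stereocentre drawn in one configuration. Barriers are heights above the separated molecules; barriers are told in electronic energy, at B3LYP-D3(BJ)/def2-SVP; a solvent model enters by single points alone, on the geometries optimised in the gas phase. The barrier of this step is 4.3 kcal/mol in the gas phase, 5.6 kcal/mol in a conductor-like polarizable continuum model of toluene, and the shift is +1.3 kcal/mol. Among the steps counted for the class, 54 in all, the same change of medium shifts the barrier by +1.6 kcal/mol in the median, and by +1.0 kcal/mol to +2.1 kcal/mol in eight of ten; this step is one of the counted; it lies within that span. Should a further step of the class come up, the class's rule gives that step's barrier in the conductor-like model of toluene as the one in the gas phase plus 1.6 kcal/mol, plus or minus 0.6 kcal/mol (so far does the span reach from its median); the margin speaks of the shift alone and leaves open whether the continuum model is right. Carried out on this step, the rule gives 4.3 kcal/mol plus 1.6 kcal/mol, that is 5.9 kcal/mol; computed in the conductor-like model of toluene, the barrier is 5.6 kcal/mol; the two lie 0.3 kcal/mol apart, inside the margin; without the 1.6 kcal/mol of the rule the gap is 1.3 kcal/mol.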